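`FC(F)(F)[C:5]([CH:2]=[CH2:6])=[O:1].C1CO[CH:4]=[CH:3]C1`

Read off the drawing, a trifluoromethyl group sits on the carbonyl carbon C5 of one molecule and a ring oxygen sits on the alkene carbon C4 of the other: `FC(F)(F)[C:5]([CH:2]=[CH2:6])=[O:1].C1CO[CH:4]=[CH:3]C1>>FC(F)(F)[C:5]1=[CH:2][CH2:6][C@H:4]2OCCC[C@H:3]2[O:1]1`. The step drawn here, read from left to right, is a hetero-Diels-Alder reaction of a heterodiene with an alkene. The heterodiene `[CH2:6]=[CH:2][C:5](=[O:1])C(F)(F)F` runs through O1, C5, C2 and C6, with double bonds at C5-O1 and C6-C2 and a methylene end at C6. The alkene `[CH:3]1=[CH:4]OCCC1` is a six-membered ring with one oxygen atom and one double bond, C4-C3; C3 bears a ring methylene group, and each of C4 and C3 carries one hydrogen. Two bonds form, C6-C4 and O1-C3, which join the methylene end to C4 and the carbonyl oxygen to C3. C5-O1, C6-C2 and C4-C3 each drop to a single bond, and C2-C5 rises to a double bond. The product `FC(F)(F)[C:5]1=[CH:2][CH2:6][C@H:4]2OCCC[C@H:3]2[O:1]1` holds a new six-membered ring that contains O1 and shares C4 and C3 with the old ring; C4 now bears the ring oxygen and C6, and C3 bears the ring methylene group and O1. In this class two molecules meet at the saddle point; level, geometries and harmonic frequencies: B3LYP-D3(BJ)/def2-SVP, gas phase; both barriers count from the separated molecules. No vibration is ever at rest; what all of them keep at absolute zero is the zero-point energy, and its change enters the barrier. The electronic barrier of this step, 16.4 kcal/mol, becomes 17.8 kcal/mol with zero-point energy: the correction amounts to +1.4 kcal/mol. 153 steps of the class are counted: their median correction is +1.7 kcal/mol, and four of five run from +1.4 kcal/mol to +2.0 kcal/mol; this step's correction lies at the lower end of that range. Adding 1.7 kcal/mol to the electronic barrier of each of these steps gave the one with zero-point energy to within 0.3 kcal/mol in at least four cases in five: the margin to keep. Tried on this step: 16.4 kcal/mol and 1.7 kcal/mol add up to 18.1 kcal/mol; the calculation gives 17.8 kcal/mol: 0.3 kcal/mol off, inside the margin. On the same geometries the more reliable ωB97M-V/def2-TZVP gives this step an electronic barrier of 23.6 kcal/mol.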